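Student: If I swap the aminomethyl group on the migrating carbonyl for a hydroxyamino group, what does that do to the barrier of the acyl shift?

Let us read the drawn structures before anything else. The aminomethyl member is `C[C:5](C)=[C:1]([C:6](=O)CN)[NH2:9]`, and its product is `C[C:5](C)([C:6](=O)CN)[C-:1]=[NH2+:9]`. C5 carries two methyl groups and is doubly bonded to C1. C1 carries the amino nitrogen N9 and the carbonyl carbon C6. Between reactant and product, C6-C1 breaks and C6-C5 forms. In the product as drawn, C1 has a formal negative charge and N9 a formal positive one. At the transition state C1, C5 and C6 form a three-membered ring, and N9 stands outside it. The hydroxyamino member is `C[C:5](C)=[C:1]([C:6](=O)NO)[NH2:9]`. The one change sits directly on C6, the atom that gives up one bond and takes on another: a methylene bearing an amino group in one case, a nitrogen bearing a hydroxyl group in the other.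

What would one say from the structures alone? A forecaster reasoned that the shift depends on how well the migrating carbonyl carbon can accept electron density from the double bond. It reasoned that a nitrogen directly on the carbonyl would feed its lone pair into that carbon and make it a poorer acceptor. It thought that the same donation should also make the conjugation in the reactant more costly to interrupt. In the forecaster's view the amino group one carbon away would exert only a mild inductive pull. The forecaster expected the aminomethyl member to have the lower barrier, by a stated margin.

For the energies, what follows is electronic energy at B3LYP-D3/TZVP in the gas phase wherever nothing else is named, with each barrier counted from the reactant as the data set optimised it on its own. The energies are the RGD1 data set's own, at B3LYP-D3/TZVP; the set assigned each saddle point to its reaction with a trained classifier and reports no path followed from any of them at a DFT level; bond orders and charges are ours, at B3LYP-D3(BJ)/def2-SVP on the data set's geometries. On which member comes out below: the blind forecast that the aminomethyl member would have the lower barrier holds: the barrier in electronic energy at B3LYP-D3/TZVP in the gas phase (above the reactant as the data set optimised it on its own) for the hydroxyamino member, 62.2 kcal/mol, is higher than that for the aminomethyl member, 59.0 kcal/mol. As for the size of the gap, the blind forecast of 4.0 kcal/mol for the gap by which the aminomethyl member would lie below the other, both barriers taken in electronic energy at B3LYP-D3/TZVP in the gas phase (above the reactant as the data set optimised it on its own), came out 0.8 kcal/mol too large, which counts as a hit. Stated directly, the barrier in electronic energy at B3LYP-D3/TZVP in the gas phase (above the reactant as the data set optimised it on its own) of the aminomethyl member lies 3.2 kcal/mol below that of the hydroxyamino member.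

Now look at each saddle point. A word on the quantities: the bond orders are of Wiberg's kind, in the IAO basis and the charges are IAO charges, at B3LYP-D3(BJ)/def2-SVP on the data set's geometries. The changed group stands on C6. The charge there is the next thing to ask about: the charge on C6 at the transition state of the aminomethyl member, 0.33 e, is more negative than that at the transition state of the hydroxyamino member, 0.39 e. Its new neighbour shows 0.02 e on C5 at the transition state of the aminomethyl member, beside 0.04 e on C5 at the transition state of the hydroxyamino member. On the position of the saddle point, the transition state is central in both members. Several further quantities can be taken at once: the two members are about the same in the mean share of their change in bond order that the two forming and breaking bonds have made and the charge on C1, all at the transition state. How evenly do the bonds change? Here the synchronicity at the transition state of the aminomethyl member, 0.93, is larger than that at the transition state of the hydroxyamino member, 0.87. The product side remains: the reaction energy in electronic energy at B3LYP-D3/TZVP in the gas phase (between the molecules of the two sides, each as the data set optimised it on its own) for the aminomethyl member, 35.6 kcal/mol, is higher than that for the hydroxyamino member, 32.8 kcal/mol.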